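Right, the drawing comes first: `C1C[N+:4]([O-:6])=[CH:7]C1.CC(=O)N=[C:8]=[S:1]>>CC(=O)/N=[C:8]1\[C@H:7]2CCC[N:4]2[O:6][S:1]1`. On the left stands a five-membered ring. C7 carries one hydrogen and is double-bonded to N4. N4 carries the formal plus charge and bears O6, which carries the formal minus charge. The other three ring atoms are methylene groups, and one of them is the second neighbour of C7. On the right, C8 is the central carbon of the isothiocyanate group. C8 is double-bonded to S1 on one side and to a nitrogen on the other, and that nitrogen bears the acetyl group.

Now I compare the two sides. C7-C8 forms. O6-S1 forms. C7-N4 drops to a single bond. C8-S1 drops to a single bond. The nitrogen on C8 keeps its double bond in the drawn product, and the acetyl group stays on that nitrogen. The product as drawn holds a new five-membered ring, fused to the old one. I trace it atom by atom: C7, C8, S1, O6, N4, and back to C7. I can name the step now.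

As drawn, from left to right, this step is a 1,3-dipolar cycloaddition of a nitrone to an isothiocyanate. This way round at the carbon-sulfur double bond is one of several ways in which these two partners could add: at either double bond of the isothiocyanate group, and either way round at each; calculation alone does not settle which way such partners take in an experiment.

Now the path. I fix my terms. Here the level is B3LYP-D3(BJ)/def2-SVP in the gas phase, energies are told in electronic energy and a barrier is measured from the complex of the two partners, save where something else is named. By bond order is meant the Wiberg bond order in the IAO basis. I have two new bonds to follow, and I keep my eye on those two pairs of atoms. I look at C7-C8 and O6-S1 here: the point at 3% of the stretch of the path in which the bonds change has an electronic energy at B3LYP-D3(BJ)/def2-SVP in the gas phase of 7.6 kcal/mol above the complex of the two partners, with 2.55 Å for C7-C8 (bond order 0.08), 2.73 Å for O6-S1 (0.05).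

Where does the transition state lie? The transition state lies at 42% of the stretch of the path in which the bonds change. How far have the bonds come there? Judged by how far the bond changes have come at the transition state, 44% on average (under 40% early, over 60% late), the transition state is central; the per cent of the stretch says where it lies on the way, which is another measure. How high is that point? The calculation gives a 19.6 kcal/mol barrier in electronic energy above the complex of the two partners at B3LYP-D3(BJ)/def2-SVP in the gas phase. Beside it I set a 24.5 kcal/mol barrier in electronic energy above the complex of the two partners at ωB97M-V/def2-TZVP//B3LYP-D3(BJ)/def2-SVP in the gas phase.

Do C7-C8 and O6-S1 change together or one after the other? Along the path O6-S1 lags behind C7-C8. For the carbon pair, C7-C8 has made half of its change by 37% of the stretch of the path in which the bonds change. For the oxygen and sulfur pair, O6-S1 has made half of its change by 59% of that stretch. Along the path the bonds change in one stage.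

Back to the transition state, with C7 and C8 beside O6 and S1: the point at 42% of the stretch of the path in which the bonds change has an electronic energy at B3LYP-D3(BJ)/def2-SVP in the gas phase of 19.6 kcal/mol above the complex of the two partners, with 1.88 Å for C7-C8 (bond order 0.56), 2.55 Å for O6-S1 (0.24). At 42% of that stretch the path is not yet at its end: the energy there lies 9.1 kcal/mol above the minimum at the product end of the path. The calculation then gives a reaction energy of 10.5 kcal/mol in electronic energy between the minima at the two ends of the path at B3LYP-D3(BJ)/def2-SVP in the gas phase. On the same geometries the more reliable ωB97M-V/def2-TZVP gives this step a reaction energy of +1.7 kcal/mol.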